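Which bonds change in the step `CC(C)/[C:6](C)=[S+:2]/[O-:5].COC(=O)[CH:9]=[CH2:3]>>COC(=O)[C@H:9]1[C@:6](C)(C(C)C)[S:2][O:5][CH2:3]1`, and how high is its barrier from one setting of the calculation to the next?

The ring of the reacting atoms at the saddle point has five atoms, running from C6 to S2, O5, C3, C9 and back to C6. Three of these atoms, C6, S2 and O5, come from the sulfur-bearing reactant. There C6 carries a methyl group and an isopropyl group and is drawn with a double bond to S2, and S2 carries O5. As drawn, S2 has a formal positive charge and O5 a formal negative charge. The other two atoms, C9 and C3, are the alkene carbons of the second reactant. C9 bears the methyl ester group and one hydrogen, and C3 is the methylene end.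

Now read across the arrow. Each end of the chain C6, S2, O5 meets one alkene carbon: C6-C9 forms at the ester-bearing carbon, and O5-C3 forms at the methylene end. That makes two new bonds, and no atom leaves either reactant. S2 stands in the middle of the chain and keeps both its neighbours, C6 and O5. C6-S2 drops to a single bond. C9-C3 drops to a single bond in the same step. S2-O5 is drawn as a single bond on both sides of the arrow. The formal charges on S2 and O5 are absent from the product as drawn. That product is a saturated ring in which S2 and O5 are neighbours, C3 stands between O5 and C9, and C9 stands between C3 and C6. C6 ends with four different neighbours, the methyl group, the isopropyl group, S2 and C9, and C9 ends with four as well, the ester group, a hydrogen, C3 and C6. The transition state on this path is exo, with the ester carbonyl group s-trans to the reacting C9-C3 double bond. How high is the barrier to it?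

Energies are electronic, at B3LYP-D3(BJ)/def2-SVP; the barrier is counted from the complex of the two partners; each number in a solvent rests on single points at the gas-phase geometries and is set against the gas phase; 0.5 kcal/mol or less counts as about the same. For this addition the calculation gives a barrier of 17.3 kcal/mol in the gas phase. With the conductor-like model, acetonitrile raises the barrier by 1.5 kcal/mol; toluene raises it by 0.8 kcal/mol. With SMD, acetonitrile raises the barrier by 1.1 kcal/mol; toluene raises it by 0.5 kcal/mol: the second counts as about the same as in the gas phase. Which of the two continuum models is used, the conductor-like one or SMD, moves the barrier by no more than 0.5 kcal/mol for either solvent. By charge is meant the IAO charge. The labelled atoms are C6, S2 and O5 of the sulfur-bearing reactant and C9 and C3 of the alkene: at them C6-C9 and O5-C3 form, and C6-S2 and C9-C3 drop to single bonds. The labelled atoms bear 0.53 e less charge, whatever its sign, at the transition state than at the reactant end of the path. In every 100 steps computed alike whose labelled atoms bear over 0.10 e less charge, signs aside, at the transition state, acetonitrile in the conductor-like model lowers the barrier in 31, raises it in 33 and leaves it about the same in 36: this step belongs to the 33 with the higher barrier; in SMD acetonitrile raises this step's barrier. Oxidised sulfur needs a larger basis than def2-SVP. With the geometries unchanged, a better level, ωB97M-V/def2-TZVP, gives this step a gas-phase barrier of 25.2 kcal/mol.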